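What sits on the atoms that are going to react? The imine `c1ccc(/[CH:7]=[N:8]/c2ncco2)cc1` has a carbon-nitrogen double bond between C7 and N8. C7 carries a phenyl group and one hydrogen. N8 carries an oxazolyl group, attached through the ring carbon that lies between that ring's oxygen and nitrogen. The other partner is furan, `o1[cH:3][cH:4][cH:5][cH:9]1`, a ring of five atoms. Its reacting atoms are C3 and C9, the two carbons next to the ring oxygen, each with one hydrogen. C3 is bonded to C4, C4 to C5, and C5 to C9.

The whole change as drawn is `o1[cH:3][cH:4][cH:5][cH:9]1.c1ccc(/[CH:7]=[N:8]/c2ncco2)cc1>>c1ccc([C@H:7]2[C@@H:3]3O[C@@H:9]([CH:5]=[CH:4]3)[N:8]2c2ncco2)cc1`. Two bonds form, C3-C7 and C9-N8, and the furan oxygen becomes a bridge between C3 and C9. C7-N8 drops to a single bond, C4-C5 rises to a double bond, and C3-C4 and C5-C9 each drop to a single bond.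

What, then, separates the two paths? Both make these bonds, and on both the reacting atoms form a ring of six atoms at the transition state. They go by the names endo and exo, with the phenyl group as the reference group. The endo path ends in `[CH:5]1=[CH:4][C@H:3]2O[C@@H:9]1[N:8](c1ncco1)[C@H:7]2c1ccccc1` and the exo path in `[CH:5]1=[CH:4][C@H:3]2O[C@@H:9]1[N:8](c1ncco1)[C@@H:7]2c1ccccc1`, two products that differ in the configuration at C7.

What could be said from the drawings alone? The forecaster reasoned that the phenyl group would press against the hydrogens on C4 and C5 on the endo path. It reasoned that the same group would lie over the small oxygen bridge on the exo path. The forecaster judged that the space around the phenyl group would count for more than any orbital help from it. The forecaster expected that the exo path would have the lower barrier. It also guessed a size for the gap.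

Two heights have to be known now, one for each transition state. Unless something else is named, an energy here is an electronic energy at ωB97M-V/def2-TZVP on geometries from B3LYP-D3(BJ)/def2-SVP in the gas phase and a barrier is counted from the separated molecules. The blind forecast that the exo path would have the lower barrier holds: the barrier in electronic energy above the separated molecules at ωB97M-V/def2-TZVP//B3LYP-D3(BJ)/def2-SVP in the gas phase on the exo path, 20.8 kcal/mol, is lower than that on the endo path, 24.9 kcal/mol.

Next, the width of the gap. The blind forecast of 1.5 kcal/mol for the gap by which the exo path would lie below the other, both barriers taken in electronic energy above the separated molecules at ωB97M-V/def2-TZVP//B3LYP-D3(BJ)/def2-SVP in the gas phase, came out 2.6 kcal/mol too small. In the calculation, the barrier in electronic energy above the separated molecules at ωB97M-V/def2-TZVP//B3LYP-D3(BJ)/def2-SVP in the gas phase of the endo path lies 4.1 kcal/mol above that of the exo path, and the exo path is favoured over the endo path, of the paths computed.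

How far apart do the two products lie? The reaction energy in electronic energy between the separate, relaxed molecules of the two sides at ωB97M-V/def2-TZVP//B3LYP-D3(BJ)/def2-SVP in the gas phase on the exo path, -3.6 kcal/mol, and that on the endo path, -3.1 kcal/mol, are about the same.

Now the transition states themselves. Bond orders are Wiberg bond orders in the IAO basis and charges are IAO charges, at B3LYP-D3(BJ)/def2-SVP. Where along the path do they stand? The transition state is central in both paths. What of the progress of the new bonds and the charges on the four atoms that make them? The two paths are about the same in the mean share of their change in bond order that the two forming bonds have made, the charge on C3, the charge on C9, the charge on C7 and the charge on N8, all at the transition state.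

One measure can still tell the two apart: how evenly the two new bonds are made. The synchronicity at the endo transition state, 0.74, is larger than that at the exo transition state, 0.65. And which new bond has come the greater distance on each path? At the endo transition state, C3-C7 is further along than C9-N8, and C3-C7 is further along than C9-N8 at the exo transition state.

A careful reader will also want the barriers at the level used for the geometries, to see how far the gap hangs on the choice of level. The barrier in electronic energy above the separated molecules at B3LYP-D3(BJ)/def2-SVP in the gas phase on the endo path, 24.5 kcal/mol, is higher than that on the exo path, 20.5 kcal/mol.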